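I start from the drawing: `C[C@@H:1]1[S:9][CH:4]=[C:8]1c1ccccn1>>C/[CH:1]=[C:8](\c1ccccn1)[CH:4]=[S:9]`. A methyl group sits on C1. A pyridine ring sits on C8, right next to C1. C4 carries only a hydrogen. The ring as drawn has four atoms: C1, S9, C4 and C8.

Now the bonds. One bond breaks: S9-C1. No new sigma bond appears between atoms that were apart. C4-C8 drops to a single bond. C8-C1 rises to a double bond. S9-C4 rises to a double bond. The methyl group stays on C1, and the pyridine ring stays on C8. I commit to that reading.

The step drawn here, read from left to right, is a four-electron ring opening of a 2H-thiete.

The saddle point and the minima on both sides were optimised at B3LYP-D3(BJ)/def2-SVP in the gas phase. Every other level here is a single point on those geometries. So I have three questions. How high is the barrier at the geometry's own level? What do the single points give? How far apart do the values lie?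

I fix the convention now. What follows is electronic energy at B3LYP-D3(BJ)/def2-SVP in the gas phase, with each barrier counted from the reactant at its lowest located minimum, wherever nothing else is named. The calculation puts this step at a 21.9 kcal/mol barrier at B3LYP-D3(BJ)/def2-SVP in the gas phase, in electronic energy, above the reactant at its lowest located minimum. The first single point gives a 21.5 kcal/mol barrier at B3LYP-D3(BJ)/6-31G(d)//B3LYP-D3(BJ)/def2-SVP in the gas phase, in electronic energy, above the reactant at its lowest located minimum. The second single point gives a 26.9 kcal/mol barrier at M06-2X/6-311+G(d,p)//B3LYP-D3(BJ)/def2-SVP in the gas phase, in electronic energy, above the reactant at its lowest located minimum.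

Next I turn to the end of the step, `C/C=C(/C=S)c1ccccn1`. Where does it stand against the reactant? I note a -2.4 kcal/mol reaction energy at B3LYP-D3(BJ)/def2-SVP in the gas phase, in electronic energy, between the reactant and the product, each at its lowest located minimum from the calculation. Beside it I write a -2.9 kcal/mol reaction energy at B3LYP-D3(BJ)/6-31G(d)//B3LYP-D3(BJ)/def2-SVP in the gas phase, in electronic energy, between the reactant and the product, each at its lowest located minimum. The third entry is a 0.1 kcal/mol reaction energy at M06-2X/6-311+G(d,p)//B3LYP-D3(BJ)/def2-SVP in the gas phase, in electronic energy, between the reactant and the product, each at its lowest located minimum.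

That leaves the barriers, taken against the geometry's own level and in the same order. From B3LYP-D3(BJ)/def2-SVP to B3LYP-D3(BJ)/6-31G(d)//B3LYP-D3(BJ)/def2-SVP the barrier, counted from the reactant at its lowest located minimum, moves by 0.4 kcal/mol: the two values count as about the same; both barriers are in electronic energy in the gas phase. From B3LYP-D3(BJ)/def2-SVP to M06-2X/6-311+G(d,p)//B3LYP-D3(BJ)/def2-SVP the barrier, counted from the reactant at its lowest located minimum, rises by 5.0 kcal/mol; both barriers are in electronic energy in the gas phase.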